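Notes to self on this fork. Start from the drawings. The alkene is `CC(C)(C)O[CH:7]=[C:1](C)C`: C7 carries one hydrogen and the oxygen of the tert-butoxy group, and C1 carries two methyl groups and no hydrogen. The other partner is `[CH:6]#[N+:5][NH-:8]`, a chain of three heavy atoms: C6 at one end with one hydrogen, N5 in the middle with a formal positive charge, and N8 at the other end with one hydrogen and a formal negative charge. As drawn, C6 is joined to N5 by a triple bond, and N5 is joined to N8 by a single bond.

Either end of the chain can bond to either end of the double bond, and two ring closures result. Each makes two new bonds. The methyl-bearing carbon at nitrogen path is drawn as `[CH:6]#[N+:5][NH-:8].CC(C)(C)O[CH:7]=[C:1](C)C>>CC(C)(C)O[C@H:7]1[CH:6]=[N:5][NH:8][C:1]1(C)C`. On it C6-C7 forms and N8-C1 forms. Its product is `CC(C)(C)O[C@H:7]1[CH:6]=[N:5][NH:8][C:1]1(C)C`. The methyl-bearing carbon at carbon path ends at `CC(C)(C)O[C@H:7]1[NH:8][N:5]=[CH:6][C:1]1(C)C`. On it C6-C1 forms and N8-C7 forms. Both products are five-membered rings holding C1, C7, C6, N5 and N8, and in both C7-C1 drops to a single bond and C6-N5 drops to a double bond. The two methyl groups end up on the ring carbon next to N8 in the one product and next to C6 in the other, and the tert-butoxy group does the reverse.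

What should one make of that from the structures alone? The forecaster reasoned that the oxygen lone pair would push density onto C1. It argued that C1 would then be the nucleophilic end of the alkene. The forecaster expected that C6 would be the electrophilic end of the chain and that N8 would be its nucleophilic end. It reasoned that the suitable arrangement would pair electrophilic C6 with nucleophilic C1 and N8 with C7. It thought that the opposite pairing would bring nucleophilic N8 onto nucleophilic C1 and would be an electronic mismatch. The forecaster expected that the methyl-bearing carbon at carbon path would have the lower barrier and that the mismatch would open a gap of definite size between the two barriers.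

The setting, unless another is named: electronic energy, ωB97M-V/def2-TZVP//B3LYP-D3(BJ)/def2-SVP, the gas phase, with a barrier measured from the separated molecules. The blind forecast that the methyl-bearing carbon at carbon path would have the lower barrier holds: the barrier in electronic energy above the separated molecules at ωB97M-V/def2-TZVP//B3LYP-D3(BJ)/def2-SVP in the gas phase on the methyl-bearing carbon at nitrogen path, 12.9 kcal/mol, is higher than that on the methyl-bearing carbon at carbon path, 9.8 kcal/mol. On the size of the gap, the blind forecast of 3.0 kcal/mol for the gap by which the methyl-bearing carbon at carbon path would lie below the other, both barriers taken in electronic energy above the separated molecules at ωB97M-V/def2-TZVP//B3LYP-D3(BJ)/def2-SVP in the gas phase, came out 0.1 kcal/mol too small, which counts as a hit.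

Now the two transition states, one at a time. In both paths the reacting atoms form a ring of five atoms there. Bond orders are Wiberg bond orders in the IAO basis, at B3LYP-D3(BJ)/def2-SVP.

Take the methyl-bearing carbon at nitrogen path. C6-C7 stands at 28% of its change in bond order at the transition state of the methyl-bearing carbon at nitrogen path, and N8-C1 stands at 23% of its change in bond order. At the transition state of the methyl-bearing carbon at nitrogen path, C6-C7 and N8-C1 are about equally far along. This saddle point has a synchronicity of 0.91 at the transition state of the methyl-bearing carbon at nitrogen path.

Now the methyl-bearing carbon at carbon path. C6-C1 stands at 32% of its change in bond order at the transition state of the methyl-bearing carbon at carbon path, and N8-C7 stands at 13% of its change in bond order. At the transition state of the methyl-bearing carbon at carbon path, C6-C1 is further along than N8-C7. This saddle point has a synchronicity of 0.59 at the transition state of the methyl-bearing carbon at carbon path.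

Side by side, starting with the position on the path: the transition state is early in both paths. Next question, how far the new bonds have come on average. The mean share of their change in bond order that the two forming bonds have made at the transition state of the methyl-bearing carbon at nitrogen path, 26%, and that at the transition state of the methyl-bearing carbon at carbon path, 23%, are about the same. And how evenly do the two new bonds move on each path? The synchronicity at the transition state of the methyl-bearing carbon at carbon path, 0.59, is smaller than that at the transition state of the methyl-bearing carbon at nitrogen path, 0.91.

Back to the barriers for the pair as a whole. The methyl-bearing carbon at carbon path is favoured over the methyl-bearing carbon at nitrogen path, of the paths computed, and the barrier in electronic energy above the separated molecules at ωB97M-V/def2-TZVP//B3LYP-D3(BJ)/def2-SVP in the gas phase of the methyl-bearing carbon at carbon path lies 3.1 kcal/mol below that of the methyl-bearing carbon at nitrogen path.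

Now the two products, each taken against the separate starting molecules. The reaction energy in electronic energy between the separate, relaxed molecules of the two sides at ωB97M-V/def2-TZVP//B3LYP-D3(BJ)/def2-SVP in the gas phase on the methyl-bearing carbon at carbon path, -69.1 kcal/mol, is lower than that on the methyl-bearing carbon at nitrogen path, -65.7 kcal/mol.

A last check on the barriers: the barrier in electronic energy above the separated molecules at B3LYP-D3(BJ)/def2-SVP in the gas phase on the methyl-bearing carbon at carbon path, 5.6 kcal/mol, is lower than that on the methyl-bearing carbon at nitrogen path, 9.3 kcal/mol.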